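A sceptic starts with what the drawing alone can vouch for. The step as drawn is `Cc1co[c:2]([N:3]=[N+:6]=[N-:1])[n:9]1>>Cc1co[c:2]2[n:3][n:6][n:1][n:9]12`. On the left, C2 belongs to a ring of five atoms, and it carries an azide group through N3. From N3 the chain runs on through N6, which bears a formal positive charge, to N1 at its end, which bears a formal negative charge. Two heteroatoms stand next to C2 in the ring: the ring oxygen on one side and N9 on the other. N9 is bonded to C2 and to the ring carbon that holds the methyl group, so the methyl group sits one atom away from N9.

On the right stands `Cc1co[c:2]2[n:3][n:6][n:1][n:9]12`, which has no formal charges as drawn and holds two fused rings of five atoms each. The drawing therefore demands one new bond: N9-N1 forms, and C2, N3, N6, N1 and N9 make up the new ring.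

The step drawn here, read from left to right, is an azide-tetrazole ring closure.

What has to be known about this step? How high does the energy stand on the way to that ring? Where on the path does the transition state lie? In how many stages do the bonds change? And what does the reaction energy come to at the other end of the path?

Any number needs its terms fixed before it can be weighed. Barriers are counted from the minimum at the reactant end of the path; unless something else is named they are given in electronic energy, in the gas phase, at B3LYP-D3(BJ)/def2-SVP. Likewise, the bond orders are of Wiberg's kind, in the IAO basis.

The distance to watch is the one between N9 and N1, the two atoms that the new bond has to join. At 4% of the stretch of the path in which the bonds change the electronic energy at B3LYP-D3(BJ)/def2-SVP in the gas phase is 20.3 kcal/mol above the minimum at the reactant end of the path, with N9-N1 at 2.38 Å (bond order 0.11).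

Where, then, is the top of the climb? The transition state comes at 53% of the stretch of the path in which the bonds change. What does that position amount to once the changing bonds are consulted? Judged by how far the bond changes have come, the transition state is central.

How high is that saddle? The climb to it comes out as a 28.8 kcal/mol barrier in electronic energy above the minimum at the reactant end of the path at B3LYP-D3(BJ)/def2-SVP in the gas phase. Beside it stands a 26.9 kcal/mol barrier in electronic energy above the minimum at the reactant end of the path at ωB97M-V/def2-TZVP//B3LYP-D3(BJ)/def2-SVP in the gas phase.

Is there a place on the path where one set of changes stops and another starts? Along the path the bonds change in one stage. And the new bond itself: at which point of the stretch does it pass the middle of its change? N9-N1 reaches half of its change at 58% of the stretch of the path in which the bonds change.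

One more look at N9 and N1 is needed, on the other side of the saddle. At 96% of the stretch of the path in which the bonds change the electronic energy at B3LYP-D3(BJ)/def2-SVP in the gas phase is 18.1 kcal/mol above the minimum at the reactant end of the path, with N9-N1 at 1.44 Å (bond order 1.08). The point at 96% of that stretch is not the path's end: its energy stands 4.3 kcal/mol above the minimum at the product end of the path. The calculation gives a 13.8 kcal/mol reaction energy in electronic energy between the minima at the two ends of the path at B3LYP-D3(BJ)/def2-SVP in the gas phase.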